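`C/[C:1](C1OCCO1)=[S+:6]\[O-:4].C[C:9]#[CH:7]>>C[C@@:1]1(C2OCCO2)[S:6][O:4][C:9](C)=[CH:7]1`

`C/[C:1](C1OCCO1)=[S+:6]\[O-:4].FC(F)(F)[C:9]#[CH:7]>>C[C@@:1]1(C2OCCO2)[S:6][O:4][C:9](C(F)(F)F)=[CH:7]1`

Read from left to right, both reactions drawn here are of one class: each is a 1,3-dipolar cycloaddition of a sulfine (a thiocarbonyl oxide) to an alkyne.

Both reactions start from one and the same sulfine. Its sulfur, S6, carries a formal positive charge and is doubly bonded to C1 and singly bonded to O4, which carries the formal negative charge. C1 also bears a methyl group and a five-membered ring of three carbons and two oxygens, attached through the carbon that stands between the two oxygens. The second partner in each case is a terminal alkyne, with C7 bearing the hydrogen and joined to C9 by a triple bond. Two bonds form, C1-C7 and O4-C9, in the methyl member and the trifluoromethyl member alike. C1-S6 drops to a single bond, and C7-C9 becomes a double bond. The one group that is changed stands on C9: a methyl group in the methyl member, a trifluoromethyl group in the trifluoromethyl member. It is bonded directly to an atom of the new O4-C9 bond, and it lies outside the ring that closes. The methyl group on C1 belongs to the sulfine and is common to both. Each product is a neutral five-membered ring, running C1, S6, O4, C9, C7 and back to C1, with sulfur and oxygen as neighbours. In it C1 is a stereocentre bearing its methyl group and the ring with two oxygens, C7 keeps its hydrogen, and C9 keeps the changed group.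

Which barrier is the lower is said only for gaps over 1.0 kcal/mol; the two barriers have one kind of zero: the separated molecules; all barriers here come from one level, B3LYP-D3(BJ)/def2-SVP, in the gas phase; both kinds of energy are asked on one set of geometries, optimised at B3LYP-D3(BJ)/def2-SVP, with the harmonic frequencies from there; the free energies are for 298.15 K, each molecule taken as an ideal gas at 1 atm; the free energy, unlike the electronic energy, counts that two separate molecules give up free motion to reach one saddle point.

The barriers in electronic energy are 13.9 kcal/mol for the methyl member and 10.7 kcal/mol for the trifluoromethyl member: the trifluoromethyl member has the lower one, by 3.2 kcal/mol.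

In free energy the barrier is 27.0 kcal/mol for the methyl member and 24.2 kcal/mol for the trifluoromethyl member; the trifluoromethyl member's is the lower by 2.8 kcal/mol.

Going from electronic energy to free energy, the barrier of the methyl member moves by +13.1 kcal/mol, that of the trifluoromethyl member by +13.5 kcal/mol; the trifluoromethyl member's barrier less the methyl member's makes a gap of -3.2 kcal/mol before the change and of -2.8 kcal/mol after, a move of 0.4 kcal/mol.

For the 562 pairs counted in this class, which 457 reactions make up, barriers move by 13.5 kcal/mol in the median, gaps by 0.4 kcal/mol, each taken without its sign; in eight of ten pairs the gap moves by 0.7 kcal/mol at most; counted over the 276 pairs whose gap is called in electronic energy: the same order in free energy in 221, the other order in none, too close to call in 55; this pair is among those counted.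

Should a further pair of this class come up, the estimate of the gap in free energy is the gap in electronic energy, to within 0.7 kcal/mol in eight cases of ten; a single barrier is another matter: its median move, 13.5 kcal/mol, is at least twice the gap's, 0.4 kcal/mol; how true the harmonic treatment is lies outside these numbers.

Here the gap moves by 0.4 kcal/mol and so lies within the 0.7 kcal/mol that eight of ten keep; the order of the two holds, with the trifluoromethyl member the lower in electronic energy as in free energy.

How often such an estimate holds was counted on some computed cases of the class; for further cases it may hold less often.

The def2-SVP basis is too small for the bonds of oxidised sulfur. Outside that comparison, on the same geometries, the more reliable ωB97M-V/def2-TZVP gives electronic barriers of 24.0 kcal/mol for the methyl member and 20.6 kcal/mol for the trifluoromethyl member.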